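Begin with what the forecaster could see, and what it could not. You have the same view it had: two structures, the list of bonds that change, the level and the medium, and no number from any calculation. Here is the reaction: `CC(N)[CH:4]=[CH2:5].C=[CH:7][O:1]N>>C=[CH:7][CH:4](C(C)N)[CH2:5][O:1]N`. Partner A is `C=[CH:7][O:1]N`, which bears O1 and C7, and partner B is `[CH2:5]=[CH:4]C(C)N`, which bears C4 and C5.

Read it atom by atom. In partner A, O1 is bonded to C7 and also carries the nitrogen. In partner B, C4 and C5 are the two ends of the double bond, and C4 bears the carbon with the methyl and amino groups. Two bonds form, C4-C7 and C5-O1. One breaks, C7-O1. C4-C5 drops to a single bond.

What would you make of that with no computer at hand? The forecaster reasoned that this was the insertion of a double bond into a vinyl carbon-oxygen bond. It reasoned that such a step had the topology of a thermal two-plus-two addition, with no orbital-symmetry allowed concerted pathway. The forecaster expected C7 to behave as a vinyl cation, a very poor role. It thought the positive character on C4 would get only weak relief from its neighbour. The forecaster concluded that the step should be strongly disfavoured, and it guessed a barrier above the complex of the two partners accordingly. The forecaster pictured a compact four-membered transition state. It guessed a length for the forming C4-C7 and one for the breaking C7-O1. It expected the making and the breaking of bonds both to have come a good part of the way at the saddle point, and it judged that the transition state would be central.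

Now to the calculation, and to the lengths. For the new bond, the path has C4-C7 measuring 1.51 Å at the product end of the path and C4-C7 measuring 1.74 Å at the transition state. The forecast of 2.10 Å for C4-C7 came out 0.36 Å too long. What of the bond that breaks? The optimised structure has C7-O1 measuring 1.36 Å at the reactant end of the path and C7-O1 measuring 1.59 Å at the transition state. The forecast of 1.95 Å for C7-O1 came out 0.36 Å too long. The other new bond belongs in the picture as well, and the calculation has C5-O1 measuring 1.42 Å at the product end of the path and C5-O1 measuring 1.95 Å at the transition state.

Next comes a second measure of the same bonds. The bond orders are of Wiberg's kind, in the IAO basis and the charges are IAO charges, at B3LYP-D3(BJ)/def2-SVP. With that in hand, the saddle point shows a C4-C7 bond order of 0.71 at the transition state, a C5-O1 bond order of 0.41 and a C7-O1 bond order of 0.67. Where does that leave each bond on its way? C4-C7 has covered 70% of the way to its product bond order, C5-O1 has covered 42% of the way to its product bond order and C7-O1 has covered 37% of the way to its product bond order. On average the three forming and breaking bonds stand at 50% of their change in bond order. What kind of transition state is this, then? The blind forecast that the transition state would be central holds: this is a central transition state. The path runs in one stage. Take the sequence along it: along the path C4-C7 changes before C5-O1, and along the path C5-O1 and C7-O1 change together.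

Before the energies, look at the orbitals of the two partners. Which pairing has the narrower gap? The gap from the HOMO of partner B to the LUMO of partner A at B3LYP-D3(BJ)/def2-SVP, 7.4 eV, is larger than the gap from the HOMO of partner A to the LUMO of partner B at B3LYP-D3(BJ)/def2-SVP, 6.5 eV.

That leaves the energies, and you need their convention. Unless something else is named, an energy here is an electronic energy at ωB97M-V/def2-TZVP on geometries from B3LYP-D3(BJ)/def2-SVP in the gas phase, and a barrier is counted from the complex of the two partners. What separates the two ends of the path? The calculation reports a -10.6 kcal/mol reaction energy in electronic energy between the minima at the two ends of the path at ωB97M-V/def2-TZVP//B3LYP-D3(BJ)/def2-SVP in the gas phase. Now take the saddle point apart into its two partners. The 53.1 kcal/mol of electronic energy to distort partner A, the 23.1 kcal/mol of electronic energy to distort partner B and the electronic interaction energy of -15.3 kcal/mol between them add up to the barrier of 60.9 kcal/mol in electronic energy above the separated molecules at B3LYP-D3(BJ)/def2-SVP in the gas phase. How high is the step from the complex of the two partners? Here the step has a barrier in electronic energy above the complex of the two partners at ωB97M-V/def2-TZVP//B3LYP-D3(BJ)/def2-SVP in the gas phase that comes to 75.4 kcal/mol. The blind forecast of 55.0 kcal/mol for the barrier in electronic energy above the complex of the two partners at ωB97M-V/def2-TZVP//B3LYP-D3(BJ)/def2-SVP in the gas phase came out 20.4 kcal/mol too low.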